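`FC(F)(F)C(F)(F)[CH:9]=[CH2:10].N#Cc1cccc([C:1](=[O:2])[O:3][OH:7])c1>>FC(F)(F)C(F)(F)[C@H:9]1[CH2:10][O:7]1.N#Cc1cccc([C:1]([OH:2])=[O:3])c1`

`FC(F)(F)C(F)(F)[CH:9]=[CH2:10].CC(C)[C:1](=[O:2])[O:3][OH:7]>>FC(F)(F)C(F)(F)[C@@H:9]1[CH2:10][O:7]1.CC(C)[C:1]([OH:2])=[O:3]`

The two reactions shown share their class: either one, taken from left to right as drawn, is an epoxidation of an alkene by a peracid (the Prilezhaev reaction).

Note for later: the 3-cyanophenyl member and the isopropyl member have the same alkene on the left-hand side, with the double bond between C9 and C10 and a pentafluoroethyl group on C9. Beside it stands a peracid in each case: C1 has a double bond to O2 and a single bond to O3, O3 is joined to O7, and O7 carries H7. Each right-hand side holds two molecules, an epoxide and a carboxylic acid. The epoxide is a three-membered ring.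

Bonds on the right-hand side that the left-hand side lacks: C10-O7, C9-O7 and H7-O2. Bonds gone from the left-hand side: O7-H7 and O7-O3. O7 now belongs to the ring, and H7 belongs to the acid. C10-C9 drops to a single bond. C1-O2 drops to a single bond, and O3-C1 rises to a double bond.

The one changed group stands on C1: a 3-cyanophenyl group in the 3-cyanophenyl member, an isopropyl group in the isopropyl member. On the left-hand side it is bonded directly to C1, an atom whose bonds to O2 and O3 change, and O7 lies two atoms away from C1. On the right-hand side it is on C1 of the acid, in a separate molecule from the epoxide. In the 3-cyanophenyl group, the cyano group stands on the ring, meta to the ring carbon bonded to C1.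

Lower means more negative or less positive, and a lower member is named only where the two differ by more than 1.0 kcal/mol; the structures of reactants and products were optimised once, at B3LYP-D3(BJ)/def2-SVP, and both levels use them; one definition serves both members: right-hand side less left-hand side, taken between the separate, relaxed molecules of the two sides; only the level changes; the reaction energies stay electronic and in the gas phase. The 3-cyanophenyl member has a reaction energy of -52.7 kcal/mol at M06-2X/def2-TZVP, the isopropyl member one of -50.9 kcal/mol; the 3-cyanophenyl member's reaction energy is the lower of the two, by 1.8 kcal/mol. Taken at ωB97M-V/def2-TZVP, the reaction energy is -49.1 kcal/mol in the 3-cyanophenyl member's case and -47.1 kcal/mol in the isopropyl member's; the two differ by 2.0 kcal/mol, with the 3-cyanophenyl member the lower. Subtracting the 3-cyanophenyl member's reaction energy from the isopropyl member's gives the energy of a formal exchange: the isopropyl member's reaction forwards, the 3-cyanophenyl member's backwards. The shifts from M06-2X/def2-TZVP to ωB97M-V/def2-TZVP are +3.6 kcal/mol (the 3-cyanophenyl member) and +3.8 kcal/mol (the isopropyl member); the difference between the two changes by 0.2 kcal/mol, from +1.8 kcal/mol to +2.0 kcal/mol. The count for this class covers 570 pairs built from 412 reactions: the median sizes are 3.1 kcal/mol for the shift of a reaction energy and 0.1 kcal/mol for the change of a difference; in eight pairs out of ten the change stays at 0.4 kcal/mol or less; a lower member can be named at M06-2X/def2-TZVP in 315 pairs: at ωB97M-V/def2-TZVP the same member is lower in 292, the other in none, and the call is too close in 23; that count includes this pair. In the case of one more pair from this class, take the difference at ωB97M-V/def2-TZVP to be its value at M06-2X/def2-TZVP: within 0.4 kcal/mol of that value eight times out of ten; of the 315 ranked pairs the ranking survives in 292; for a single reaction energy the median shift is 3.1 kcal/mol, two times the difference's 0.1 kcal/mol or more; whether either level is right in itself, these counts do not say. This pair's own difference changes by 0.2 kcal/mol between the two settings, within the rule's 0.4 kcal/mol; at M06-2X/def2-TZVP as at ωB97M-V/def2-TZVP, the lower reaction energy belongs to the 3-cyanophenyl member.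

How often such an estimate holds was counted on some computed cases of the class; for further cases it may hold less often.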